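`O=C1CC[N+:7](=[CH2:6])[N-:4]1.[CH2:5]=[O:8]`

One reactant is built on a five-membered ring. Its carbonyl carbon stands next to the ring nitrogen N4, which bears a negative formal charge. The neighbouring ring nitrogen N7 bears a positive formal charge and carries the methylene carbon C6 through a double bond. The other reactant is formaldehyde, with C5 double-bonded to O8. The step in question is `O=C1CC[N+:7](=[CH2:6])[N-:4]1.[CH2:5]=[O:8]>>O=C1CC[N:7]2[CH2:6][CH2:5][O:8][N:4]12`.

As drawn, from left to right, this step is a 1,3-dipolar cycloaddition of an azomethine imine to a carbonyl group. This way round is computed here as a rival to the other one; whether partners of these two kinds take it in an experiment is not said here.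

Two bonds form, C6-C5 and N4-O8. C6-N7 drops to a single bond, and C5-O8 drops to a single bond. The product carries two five-membered rings that share one bond.

How high is the saddle point between these two ends? How does that height depend on the kind of energy, and on the place from which it is counted? By convention, barriers are counted from the separated molecules; unless something else is named they are given in electronic energy, in the gas phase, at ωB97M-V/def2-TZVP//B3LYP-D3(BJ)/def2-SVP. On this footing the calculation gives a barrier in electronic energy above the separated molecules at ωB97M-V/def2-TZVP//B3LYP-D3(BJ)/def2-SVP in the gas phase that comes to 15.9 kcal/mol.

The bare electronic energy is the foot of a ladder. Its next rung is a barrier in electronic energy with zero-point energy above the separated molecules at ωB97M-V/def2-TZVP//B3LYP-D3(BJ)/def2-SVP in the gas phase that comes to 18.7 kcal/mol. Then comes a barrier in enthalpy above the separated molecules at ωB97M-V/def2-TZVP//B3LYP-D3(BJ)/def2-SVP in the gas phase that comes to 17.4 kcal/mol. The harmonic treatment of the vibrations yields a barrier in free energy (harmonic, 1 atm) above the separated molecules at ωB97M-V/def2-TZVP//B3LYP-D3(BJ)/def2-SVP in the gas phase that comes to 30.1 kcal/mol.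

The treatment of low modes after Grimme places the entropy of each vibration between that of a harmonic oscillator and that of a free rotor, closer to the rotor the softer the vibration, while zero-point energy and enthalpy stay harmonic. With this treatment the saddle point has a barrier in free energy (low modes after Grimme, 1 atm) above the separated molecules at ωB97M-V/def2-TZVP//B3LYP-D3(BJ)/def2-SVP in the gas phase that comes to 30.2 kcal/mol.

The standard state is the last item on the ladder. The harmonic treatment at the other standard state yields a barrier in free energy (harmonic, 1 M) above the separated molecules at ωB97M-V/def2-TZVP//B3LYP-D3(BJ)/def2-SVP in the gas phase that comes to 28.2 kcal/mol. The low-mode treatment at that standard state yields a barrier in free energy (low modes after Grimme, 1 M) above the separated molecules at ωB97M-V/def2-TZVP//B3LYP-D3(BJ)/def2-SVP in the gas phase that comes to 28.3 kcal/mol.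

From where is the barrier counted? The two partners can enter as separated molecules or as the complex that they form. How far apart do these two zeros lie? Counted from the complex of the two partners the barrier in electronic energy at B3LYP-D3(BJ)/def2-SVP in the gas phase is 9.6 kcal/mol higher than counted from the separated molecules. One caution: in a basis of this size each partner borrows the other's basis functions once the two are close, which lowers the complex and the transition state by a few kcal/mol against the separated molecules (basis-set superposition).

Now the complex itself serves as the starting point. From there the saddle point has a barrier in electronic energy above the complex of the two partners at ωB97M-V/def2-TZVP//B3LYP-D3(BJ)/def2-SVP in the gas phase that comes to 24.1 kcal/mol. Beside it stands a barrier in electronic energy with zero-point energy above the complex of the two partners at ωB97M-V/def2-TZVP//B3LYP-D3(BJ)/def2-SVP in the gas phase that comes to 25.5 kcal/mol. Enthalpy gives a barrier in enthalpy above the complex of the two partners at ωB97M-V/def2-TZVP//B3LYP-D3(BJ)/def2-SVP in the gas phase that comes to 24.0 kcal/mol. The harmonic treatment of the vibrations yields a barrier in free energy (harmonic, 1 atm) above the complex of the two partners at ωB97M-V/def2-TZVP//B3LYP-D3(BJ)/def2-SVP in the gas phase that comes to 27.7 kcal/mol. The low-mode treatment yields a barrier in free energy (low modes after Grimme, 1 atm) above the complex of the two partners at ωB97M-V/def2-TZVP//B3LYP-D3(BJ)/def2-SVP in the gas phase that comes to 27.3 kcal/mol.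

Where does the step lead? The path shows a 17.3 kcal/mol reaction energy in electronic energy between the minima at the two ends of the path at B3LYP-D3(BJ)/def2-SVP in the gas phase. The step carries an 11.0 kcal/mol reaction energy in electronic energy between the minima at the two ends of the path at ωB97M-V/def2-TZVP//B3LYP-D3(BJ)/def2-SVP in the gas phase.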